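Notes to self, starting from the drawing: `COC[N:3]=[N+:7]=[N-:9].CCO[CH:6]=[C:1](C)C>>CCO[C@H:6]1[N:3](COC)[N:7]=[N:9][C:1]1(C)C`. N3, the azide end, carries a methoxymethyl group. C6 of the alkene carries an ethoxy group and a hydrogen, and C1 at the other alkene end carries two methyl groups. Two bonds form, N3-C6 and N9-C1, and C6-C1 and N3-N7 each drop to a single bond. The drawn product has a ring of five atoms: C6, N3, N7, N9 and C1.

The step drawn here, read from left to right, is a 1,3-dipolar cycloaddition of an azide to an alkene.

What I want to pin down: how high is the barrier of this step, and which number do I mean when I write "the barrier"? Which kind of energy, and counted from where?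

The setting, unless another is named: electronic energy, ωB97M-V/def2-TZVP//B3LYP-D3(BJ)/def2-SVP, the gas phase, with a barrier measured from the separated molecules.

On that footing the calculation assigns the step a barrier of 19.2 kcal/mol at ωB97M-V/def2-TZVP//B3LYP-D3(BJ)/def2-SVP in the gas phase, in electronic energy, above the separated molecules. Zero-point energy comes next, and the step then has a barrier of 20.4 kcal/mol at ωB97M-V/def2-TZVP//B3LYP-D3(BJ)/def2-SVP in the gas phase, in electronic energy with zero-point energy, above the separated molecules. With enthalpy the step has a barrier of 19.7 kcal/mol at ωB97M-V/def2-TZVP//B3LYP-D3(BJ)/def2-SVP in the gas phase, in enthalpy, above the separated molecules.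

The free energy of activation is the enthalpy of activation minus temperature times the entropy of activation, the gap in Gibbs energy between saddle point and starting point.

Free energy comes in with a barrier of 34.4 kcal/mol at ωB97M-V/def2-TZVP//B3LYP-D3(BJ)/def2-SVP in the gas phase, in free energy (harmonic, 1 atm), above the separated molecules. A different treatment of the low modes gives a barrier of 34.6 kcal/mol at ωB97M-V/def2-TZVP//B3LYP-D3(BJ)/def2-SVP in the gas phase, in free energy (low modes after Grimme, 1 atm), above the separated molecules. Back on the harmonic treatment, a change of standard state gives a barrier of 32.5 kcal/mol at ωB97M-V/def2-TZVP//B3LYP-D3(BJ)/def2-SVP in the gas phase, in free energy (harmonic, 1 M), above the separated molecules. With both changes in place the step has a barrier of 32.7 kcal/mol at ωB97M-V/def2-TZVP//B3LYP-D3(BJ)/def2-SVP in the gas phase, in free energy (low modes after Grimme, 1 M), above the separated molecules.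

Up to here every count began at the separated molecules. Back in electronic energy, the count from the complex yields a barrier of 24.3 kcal/mol at ωB97M-V/def2-TZVP//B3LYP-D3(BJ)/def2-SVP in the gas phase, in electronic energy, above the complex of the two partners. In free energy the same starting point carries a barrier of 28.9 kcal/mol at ωB97M-V/def2-TZVP//B3LYP-D3(BJ)/def2-SVP in the gas phase, in free energy (harmonic, 1 atm), above the complex of the two partners. Changing the treatment of the low modes leaves the step with a barrier of 27.0 kcal/mol at ωB97M-V/def2-TZVP//B3LYP-D3(BJ)/def2-SVP in the gas phase, in free energy (low modes after Grimme, 1 atm), above the complex of the two partners.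

How far apart do the two zeros lie at the level used for the geometries? Counted from the complex of the two partners the barrier in electronic energy at B3LYP-D3(BJ)/def2-SVP in the gas phase is 7.0 kcal/mol higher than counted from the separated molecules. One caution: in a basis of this size each partner borrows the other's basis functions once the two are close, which lowers the complex and the transition state by a few kcal/mol against the separated molecules (basis-set superposition).

Last, where the step leads. The step has a -21.8 kcal/mol reaction energy at B3LYP-D3(BJ)/def2-SVP in the gas phase, in electronic energy, between the minima at the two ends of the path. The step also shows a -26.8 kcal/mol reaction energy at ωB97M-V/def2-TZVP//B3LYP-D3(BJ)/def2-SVP in the gas phase, in electronic energy, between the minima at the two ends of the path.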